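Start with the groups on and next to the reacting atoms, as you can read them off this reaction: `CS[C:4](=[S:3])[O:8][CH2:6][CH2:9]C(N)=O>>CS[C:4]([SH:3])=[O:8].NC(=O)[CH:9]=[CH2:6]`. The step drawn here, read from left to right, is a Chugaev elimination. What sits at C4? The left-hand molecule, `CS[C:4](=[S:3])[O:8][CH2:6][CH2:9]C(N)=O`, is a dithiocarbonate ester: C4 carries a methylsulfanyl group, a double bond to the sulfur S3 and a single bond to the oxygen O8. And beyond O8? The chain runs through the methylene carbon C6 to C9, and C9 carries H9, a second hydrogen and the carboxamide group. What do you find on the right? Two molecules stand there: `CS[C:4](=[O:8])[SH:3]`, the sulfur-bearing fragment built around C4, and `[CH2:6]=[CH:9]C(N)=O`, an amide with a carbon-carbon double bond and its carboxamide group on C9. Which bonds are new, and which are gone? H9 passes from C9 to S3: H9-S3 forms and H9-C9 breaks. C6-O8 breaks as well, and this parts the two product molecules. C9-C6 rises to a double bond, O8-C4 rises to a double bond, and C4-S3 drops to a single bond. At the transition state, S3, C4, O8, C6, C9 and H9 form a ring of six atoms. Electronic energies in the gas phase are used throughout; a reaction energy is the difference between the separate, relaxed molecules of the two sides; only the level of the energy changes: the geometries are those of B3LYP-D3(BJ)/def2-SVP. The reaction energy of this step is 14.3 kcal/mol at B3LYP-D3(BJ)/def2-SVP, 12.3 kcal/mol at ωB97M-V/def2-TZVP; that is a shift of -2.0 kcal/mol. Within the class, over 148 counted steps, the shift has a median of -2.2 kcal/mol, eight of ten from -3.2 kcal/mol to -0.7 kcal/mol; this step is among those counted and lies inside that span. As to a further step of the class, the estimate of the reaction energy at ωB97M-V/def2-TZVP is the value at B3LYP-D3(BJ)/def2-SVP less 2.2 kcal/mol, allowing 1.5 kcal/mol, that span's farthest reach from its median; the margin tells how well the one level can stand in for the other in this class, not how accurate either is. On this step: 14.3 kcal/mol less 2.2 kcal/mol gives 12.1 kcal/mol, against 12.3 kcal/mol at ωB97M-V/def2-TZVP, 0.2 kcal/mol away, inside the margin.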